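`C/[N:2]=[CH:4]\C.C/[N:7]=[CH:6]\N`

Four atoms, N2, C4, N7 and C6, make up the ring in which the bonds change at the saddle point of the reaction `C/[N:2]=[CH:4]\C.C/[N:7]=[CH:6]\N>>C[N:7]1[C@@H:6](N)[N:2](C)[C@@H:4]1C`. One molecule carries a methyl group on N2 and another on C4, and its C4-N2 bond is drawn double. The other molecule has a methyl group on N7 and an amino group on C6, with C6-N7 drawn double. Each carbon of one molecule meets the nitrogen of the other: C6-N2 forms as a new bond, N7-C4 forms as a new bond, and C6-N7 and C4-N2 each drop to a single bond. The drawn product is a four-membered ring of alternating nitrogen and carbon atoms, with the amino group on C6 and methyl groups on C4, N2 and N7.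

The saddle point and the minima on both sides were optimised at B3LYP-D3(BJ)/def2-SVP, and every other level here is a single point on those geometries. How high does the saddle point stand above the two separated molecules? What does a change of level do to that height, with the structures held as they are, and which way does each shift go? For the energies, what follows is electronic energy at B3LYP-D3(BJ)/def2-SVP in the gas phase wherever nothing else is named, with each barrier counted from the separated molecules. For the first single-point level, in electronic energy in the gas phase, the change from B3LYP-D3(BJ)/def2-SVP to B3LYP/def2-SVP//B3LYP-D3(BJ)/def2-SVP raises the barrier, counted from the separated molecules, by 6.2 kcal/mol. Turning to the second single-point level, in electronic energy in the gas phase, the change from B3LYP-D3(BJ)/def2-SVP to ωB97M-V/def2-TZVP//B3LYP-D3(BJ)/def2-SVP raises the barrier, counted from the separated molecules, by 4.3 kcal/mol. Now the barriers themselves: with the saddle point and the minima on both sides kept as optimised at B3LYP-D3(BJ)/def2-SVP, the barrier in electronic energy above the separated molecules in the gas phase comes to 36.0 kcal/mol at B3LYP-D3(BJ)/def2-SVP, 42.2 kcal/mol at B3LYP/def2-SVP and 40.4 kcal/mol at ωB97M-V/def2-TZVP.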